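`C[CH:4]=[C:7]=O.C1CO[CH:1]=[CH:5]C1>>C[C@@H:4]1[C:7](=O)[C@H:5]2CCCO[C@@H:1]12` joins a methyl-substituted ketene to a six-membered cyclic enol ether and gives a cyclobutanone fused to the oxygen ring. As drawn, C4-C1 forms and C7-C5 forms, while C4-C7 drops to a single bond and C5-C1 drops to a single bond. Is it the carbonyl carbon of the ketene whose charge turns negative by the greatest amount on the way to the transition state?

The ketene is `C[CH:4]=[C:7]=O`, the enol ether `C1CO[CH:1]=[CH:5]C1` and the bicyclic ketone `C[C@@H:4]1[C:7](=O)[C@H:5]2CCCO[C@@H:1]12`. For the two molecules, where the path begins, the two partners lie side by side in one complex.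

In e, and in the order reactant end of the path, transition state, product end, the labelled atoms bear these IAO charges, at B3LYP-D3(BJ)/def2-SVP: C4 -0.36, -0.29, -0.16; C7 0.41, 0.30, 0.38; C5 -0.23, -0.19, -0.19; C1 0.04, 0.15, 0.09. C7 is the central carbon of the ketene, held between the carbonyl oxygen and the methyl-bearing carbon, and on the way to the transition state C7 has become more negative by 0.11 e: the largest such shift among the labelled atoms. C1 is the alkene carbon of the enol ether that is bonded to the ring oxygen, and on the way to the transition state C1 has become more positive by 0.11 e: the largest such shift among the labelled atoms. About half of the shift in charge on the labelled atoms is done by the transition state.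

The Wiberg bond orders (IAO basis, at B3LYP-D3(BJ)/def2-SVP) of the bonds that change, again at the reactant end of the path, the transition state and the product end: C4-C1 0.00, 0.18, 0.96; C7-C5 0.00, 0.64, 0.94; C4-C7 1.73, 1.46, 0.94; C5-C1 1.83, 1.24, 0.96. The bond C7-C5 links the ketene's central carbon to the alkene carbon next to a ring methylene group, whereas C4-C1 links the methyl-bearing carbon to the carbon beside the ring oxygen; at the transition state C7-C5, which forms, has gone through 68% of its change in bond order, the most among the bonds that form or break, and C4-C1, which forms, through 18%, the least. Reactant end of the path, transition state, product end: in that order, the sum of the Wiberg orders of the changing bonds that end at one atom: C7 (C7-C5 and C4-C7): 1.73, 2.10, 1.88, the transition state's the highest of the three; C1 (C4-C1 and C5-C1): 1.83, 1.42, 1.92, the transition state's the lowest of the three.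

For this closure of the four-membered ring at C7 and C1, the calculation gives a barrier of 22.3 kcal/mol in electronic energy above the separated molecules at ωB97M-V/def2-TZVP//B3LYP-D3(BJ)/def2-SVP in the gas phase.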